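`Fc1cc(F)cc(/[CH:4]=[CH:2]/[CH2:3][O:6][C:7](C(F)(F)F)=[NH:1])c1`

Let us begin with the ring of six atoms in which the bonds change, N1, C7, O6, C3, C2 and C4, and write the step on the board: `Fc1cc(F)cc(/[CH:4]=[CH:2]/[CH2:3][O:6][C:7](C(F)(F)F)=[NH:1])c1>>Fc1cc(F)cc([C@H:4]([NH:1][C:7](C(F)(F)F)=[O:6])[CH:2]=[CH2:3])c1`. As drawn, from left to right, this step is a [3,3]-sigmatropic rearrangement of an allylic imidate to an amide (the Overman type).

We walk round the ring on the drawn structures. In the reactant, N1 carries a hydrogen and a double bond to C7. C7 also bears the trifluoromethyl group and a single bond to O6. O6 is tied to the methylene carbon C3, C3 is joined to C2, and C2 has a double bond to C4, which carries the aryl ring with its two fluorines. Across the ring, N1-C4 forms and O6-C3 breaks. N1-C7 drops to a single bond, and C7-O6 rises to a double bond. C3-C2 rises to a double bond, and C2-C4 drops to a single bond. In the optimised structure of the saddle point, the six atoms lie roughly as in the chair form of cyclohexane.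

Now the questions for the board. How high is that saddle point above the reactant? Is that height one number or several? And where does the path end?

We have to fix our terms before we write any figure. What follows is electronic energy at ωB97M-V/def2-TZVP on geometries from B3LYP-D3(BJ)/def2-SVP in the gas phase, with each barrier counted from the reactant at its lowest located minimum, wherever nothing else is named. On those terms, the calculation gives a barrier of 37.0 kcal/mol at ωB97M-V/def2-TZVP//B3LYP-D3(BJ)/def2-SVP in the gas phase, in electronic energy, above the reactant at its lowest located minimum.

Next we ask what the other levels make of this one saddle point. Keeping the structures of the saddle point and of the minima on both sides as B3LYP-D3(BJ)/def2-SVP gave them, the barrier in electronic energy above the reactant at its lowest located minimum in the gas phase is 32.0 kcal/mol at B3LYP-D3(BJ)/def2-SVP, 30.2 kcal/mol at B3LYP-D3(BJ)/def2-TZVP, 34.9 kcal/mol at PBE0-D3(BJ)/def2-TZVP and 37.0 kcal/mol at ωB97M-V/def2-TZVP.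

How do the shifts look from the level that produced the structures? Set against B3LYP-D3(BJ)/def2-SVP, B3LYP-D3(BJ)/def2-TZVP//B3LYP-D3(BJ)/def2-SVP lowers the barrier, counted from the reactant at its lowest located minimum, by 1.8 kcal/mol; both barriers are in electronic energy in the gas phase. We make the same comparison once more. Set against B3LYP-D3(BJ)/def2-SVP, PBE0-D3(BJ)/def2-TZVP//B3LYP-D3(BJ)/def2-SVP raises the barrier, counted from the reactant at its lowest located minimum, by 2.9 kcal/mol; both barriers are in electronic energy in the gas phase.

Last, we look at where the step leads. The step has a -19.2 kcal/mol reaction energy at B3LYP-D3(BJ)/def2-SVP in the gas phase, in electronic energy, between the minima at the two ends of the path. We get a -18.8 kcal/mol reaction energy at ωB97M-V/def2-TZVP//B3LYP-D3(BJ)/def2-SVP in the gas phase, in electronic energy, between the minima at the two ends of the path.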